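A: The step as drawn is `Cc1cc(C#N)c[n:1][c:8]1[N:4]=[N+:6]=[N-:3]>>Cc1cc(C#N)c[n:1]2[c:8]1[n:4][n:6][n:3]2`. The forecaster thought straight away that the lone pair of the ring nitrogen N1 would capture the terminal nitrogen N3 of the azide.

B: How do you class it?

A: As drawn, from left to right, this step is an azide-tetrazole ring closure.

B: Walk me through the atoms.

A: C8 carries the azide through N4, N6 is the middle of the chain, and N3 is its end. C8 is bonded to N1 on one side and to the methyl-bearing ring carbon on the other. The cyano group stands two ring carbons along from N1. As drawn, N1-N3 forms and no bond breaks.

B: What did the forecaster make of the substituents?

A: The forecaster reasoned that the cyano group would pull electron density away from N1 and make it a poorer donor, which should raise the barrier. The forecaster also reasoned that the methyl group would push the azide chain toward N1, so that little energy should be lost in reorienting it.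

B: Where would the main cost lie?

A: The forecaster expected it in the bending of the azide at N6 as N3 approaches N1, along with a partial loss of the azide's delocalization.

B: And the transition state?

A: The forecaster expected the new bond to be on its way but short of its final length, with the azide bent partway. The forecaster judged the ring geometry intermediate and concluded that the transition state would be central.

B: Now the calculation. How high is the climb?

A: The level is ωB97M-V/def2-TZVP//B3LYP-D3(BJ)/def2-SVP in the gas phase, the energies are given in electronic energy and a barrier is counted from the reactant at its lowest located minimum, unless something else is named. The climb comes out as a barrier that comes to 20.3 kcal/mol in electronic energy above the reactant at its lowest located minimum at ωB97M-V/def2-TZVP//B3LYP-D3(BJ)/def2-SVP in the gas phase. The blind forecast of 22.0 kcal/mol for the barrier in electronic energy above the reactant at its lowest located minimum at ωB97M-V/def2-TZVP//B3LYP-D3(BJ)/def2-SVP in the gas phase turned out 1.7 kcal/mol too high, which counts as a hit.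

B: And the step as a whole?

A: Across the step the calculation has a -2.7 kcal/mol reaction energy in electronic energy between the reactant and the product, each at its lowest located minimum at ωB97M-V/def2-TZVP//B3LYP-D3(BJ)/def2-SVP in the gas phase. The path runs in one stage.

B: What about the new bond?

A: The path closes with N1-N3 measuring 1.36 Å at the product end of the path. The optimised saddle point carries a single imaginary frequency of 273i cm-1 and has N1-N3 measuring 1.97 Å at the transition state. The forecast of 2.05 Å for N1-N3 turned out 0.08 Å too long, which counts as a hit.

B: How far have the bonds come at that point?

A: Charges are IAO charges and bond orders are Wiberg bond orders in the IAO basis, at B3LYP-D3(BJ)/def2-SVP. The saddle point has an N1-N3 bond order of 0.46 at the transition state, beside a C8-N4 bond order of 1.21 and an N6-N3 bond order of 2.10. N1-N3 stands at 38% of its change in bond order.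

B: So where on the path does it sit?

A: The blind forecast that the transition state would be central does not hold: the saddle point is early.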